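The bonds that have to be made and broken are named by the atom labels of the reaction as drawn: `C[c:8]1[n:1][n:2][n:3](-c2ccc(-c3c(F)c(F)c(F)c(F)c3F)cc2)[n:4]1>>C[C:8]#[N+:4][N-:3]c1ccc(-c2c(F)c(F)c(F)c(F)c2F)cc1.[N:1]#[N:2]`. As drawn, from left to right, this step is a loss of dinitrogen from a 2,5-disubstituted tetrazole to a nitrile imine.

Two bonds break, C8-N1 and N3-N2. No bond forms between atoms that were unconnected in the reactant; the remaining changes lie on pairs of atoms already joined. C8-N4 rises to a triple bond, and N2-N1 rises to a triple bond.

The reactant, `C[c:8]1[n:1][n:2][n:3](-c2ccc(-c3c(F)c(F)c(F)c(F)c3F)cc2)[n:4]1`, is built on a five-membered ring of one carbon and four nitrogen atoms. Read round the ring, the atoms run C8, N1, N2, N3, N4 and back to C8. Two of the ring atoms bear substituents. C8 carries a methyl group. N3 carries a benzene ring, and at the para position of that ring stands a pentafluorophenyl ring with five fluorine atoms. N1, N2 and N4 carry no substituent. The methyl group and the two benzene rings lie outside the reacting atoms, and as drawn they pass into the organic product with their bonds unchanged.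

The two breaks cut the ring on either side of the pair N1 and N2, and that pair leaves as the small molecule `N#N`. What remains is the open chain of `C[C:8]#[N+:4][N-:3]c1ccc(-c2c(F)c(F)c(F)c(F)c2F)cc1`. In it, C8 bears the methyl group and the new triple bond to N4, N4 bears a formal positive charge, and N3 bears a formal negative charge and the aryl group.

The geometries come from B3LYP-D3(BJ)/def2-SVP; the barriers, electronic energies in the gas phase, count from the minimum at the reactant end of the path. +1.5 kcal/mol: by so much this step's barrier moves from M06-2X/def2-TZVP, 44.3 kcal/mol, to ωB97M-V/def2-TZVP, 45.8 kcal/mol. Among the 55 steps of its class computed alike the median move is +1.3 kcal/mol; between +1.0 kcal/mol and +1.5 kcal/mol lie eight of ten: this step lies at the upper edge of that span. In eight of ten or more of these steps the class's median, added to the barrier at M06-2X/def2-TZVP, gave the barrier at ωB97M-V/def2-TZVP to within 0.3 kcal/mol: on a next step of the class computed alike allow for that much. For this step the sum is 45.6 kcal/mol and the barrier at ωB97M-V/def2-TZVP 45.8 kcal/mol: 0.2 kcal/mol apart, within the allowance; with nothing added the two barriers lie 1.5 kcal/mol apart; this step is one of the 55 steps counted.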